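`C[C:5]#[CH:1].Brc1ccc([S:7][OH:6])cc1`

Bonds to make: C1-H6 and C5-S7; bond to break: O6-H6; drawn with labels, the reaction is `C[C:5]#[CH:1].Brc1ccc([S:7][OH:6])cc1>>C[C:5](=[CH2:1])[S@@:7](c1ccc(Br)cc1)=[O:6]`. As drawn, from left to right, this step is a syn addition of a sulfenic acid to an alkyne over five centres, giving the vinyl sulfoxide. The alkyne `[CH:1]#[C:5]C` is a terminal one: C1 is the end carbon and carries one hydrogen, C5 is the inner carbon and carries the methyl group, and C1-C5 is the triple bond between them. The sulfenic acid `[OH:6][S:7]c1ccc(Br)cc1` has S7 bound to a benzene ring and to O6, and O6 carries H6. A bromine stands on that ring, para to S7. In the vinyl sulfoxide `[CH2:1]=[C:5](C)[S@:7](=[O:6])c1ccc(Br)cc1`, C1-C5 is a double bond, and C1 is a methylene end whose two hydrogens are its original one and H6. C5 now bears the methyl group and S7. S7 bears the bromophenyl ring, C5 and O6, with O6 drawn double-bonded to it and free of hydrogen, and S7 is a stereocentre drawn in one configuration. Both barriers are electronic energies in the gas phase, counted from the separated molecules, on geometries from B3LYP-D3(BJ)/def2-SVP. At B3LYP/def2-SVP this step's barrier is 13.9 kcal/mol, at B3LYP-D3(BJ)/def2-SVP 7.0 kcal/mol: a move by -6.9 kcal/mol. Over 338 steps of the class, computed alike, that change has a median of -6.4 kcal/mol; its middle eight tenths run from -9.1 kcal/mol to -5.1 kcal/mol: this step lies inside that span. The class's median added to the barrier at B3LYP/def2-SVP estimates the barrier at B3LYP-D3(BJ)/def2-SVP for a next step computed alike, 2.7 kcal/mol being the allowance: in eight of ten cases or more a counted step stayed within the allowance. Left as they are, this step's two barriers are 6.9 kcal/mol apart; counting the median in, the sum is 7.5 kcal/mol, the distance 0.5 kcal/mol: within the allowance. This step is itself among the 338 steps counted.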